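In `C[C:6](C)=[C:5]=O.c1coc([C:7]#[CH:9])c1>>C[C:6]1(C)[C:5](=O)[C:7](c2ccco2)=[CH:9]1`, the groups on the reacting atoms can be read straight off the drawing. C6 carries two methyl groups and is doubly bonded to C5, and C5 in turn is doubly bonded to the oxygen. C7 carries a furan ring, joined through the ring carbon beside the ring oxygen, and C9 at the other end of the triple bond carries one hydrogen. As drawn, from left to right, this step is a [2+2] cycloaddition of a ketene with an alkyne to a cyclobutenone.

The left side holds two molecules: the ketene `C[C:6](C)=[C:5]=O` and the alkyne `[CH:9]#[C:7]c1ccco1`, a furan with an ethynyl group on it. The right side holds one molecule, `C[C:6]1(C)[CH:9]=[C:7](c2ccco2)[C:5]1=O`, with a four-membered carbon ring. The product side has two new bonds. C6-C9 forms between the carbon with the two methyl groups and the alkyne carbon with the hydrogen. C5-C7 forms between the carbonyl carbon and the alkyne carbon with the furan ring. C6-C5 drops to a single bond, and C7-C9 drops to a double bond. No atom leaves either molecule: every atom of both partners stands in the one product.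

By reaction energy is meant the difference between the separate, relaxed molecules of the two sides; all energies are electronic energies in the gas phase; both levels are run on one set of geometries, from B3LYP-D3(BJ)/def2-SVP. The reaction energy of this step is -48.7 kcal/mol at B3LYP-D3(BJ)/def2-SVP, -46.7 kcal/mol at ωB97M-V/def2-TZVP, a shift of +2.0 kcal/mol. For this class (76 counted steps), the median shift is +2.2 kcal/mol, with eight of ten between +0.3 kcal/mol and +3.5 kcal/mol; this step is among those counted and lies inside that span. For a further step of this class, the reaction energy at ωB97M-V/def2-TZVP is estimated as the one at B3LYP-D3(BJ)/def2-SVP plus 2.2 kcal/mol, with a margin of 1.9 kcal/mol, that span's farthest reach from its median; such a margin covers the move from one level to the other and says nothing of the error left at the second. On this step: -48.7 kcal/mol plus 2.2 kcal/mol gives -46.5 kcal/mol; at ωB97M-V/def2-TZVP the calculation gives -46.7 kcal/mol, 0.2 kcal/mol away, inside the margin.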